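`CC[CH:2](CC)[S:1][S@:3](C)=[O:4]`

Two ethyl groups and one hydrogen, H2, sit on C2, the carbon that carries S1, and a methyl group and the oxygen O4 sit on S3 in the reaction `CC[CH:2](CC)[S:1][S@:3](C)=[O:4]>>CC[C:2](CC)=[S:1].C[S:3][OH:4]`. The step drawn here, read from left to right, is a syn elimination of a thiosulfinate over five centres, giving a thiocarbonyl compound and a sulfenic acid. The thiosulfinate is a chain of C2, S1, S3 and O4, with O4 drawn doubly bonded to S3, and S3 is a stereocentre as drawn. H2 passes from C2 to O4: the H2-C2 bond breaks and the H2-O4 bond forms. The S1-S3 bond breaks as well, which gives two product molecules. C2-S1 rises to a double bond in the thiocarbonyl compound, where C2 bears the two ethyl groups. S3-O4 drops to a single bond in the sulfenic acid, which has the methyl group and a hydroxyl group on S3 and no stereocentre. At the saddle point the reacting atoms form a ring of five atoms: C2, S1, S3, O4 and H2. As its zero a barrier has the reactant at its lowest located minimum; one level serves throughout, B3LYP-D3(BJ)/def2-SVP, and the energies are electronic; a solvent model enters by single points alone, on the geometries optimised in the gas phase. This step's barrier is 17.3 kcal/mol in the gas phase and 18.4 kcal/mol in a conductor-like polarizable continuum model of acetonitrile: a change of +1.1 kcal/mol. With 89 steps of this class counted, eight of ten shifts lie from +0.1 kcal/mol to +1.5 kcal/mol, around a median of +0.9 kcal/mol; this step belongs to those counted and lies within that span. If a further step of this class is in question, to get the barrier in the conductor-like model of acetonitrile, add 0.9 kcal/mol to the one in the gas phase, plus or minus 0.8 kcal/mol, the span's greatest distance from the median; the margin takes up the spread of the shift: how near a continuum model comes to a real solvent is another matter; more than half of the median shift is margin here (0.8 kcal/mol of 0.9 kcal/mol): the direction carries to a further step, the size much less so. On the present step 17.3 kcal/mol plus 0.9 kcal/mol comes out at 18.2 kcal/mol, and the calculation in the conductor-like model of acetonitrile has 18.4 kcal/mol; the gap, 0.2 kcal/mol, lies inside the margin; the barrier in the gas phase, left as it is, lies 1.1 kcal/mol from the value computed in the conductor-like model of acetonitrile. Oxidised sulfur needs a larger basis than def2-SVP. This step's gas-phase barrier is better taken from ωB97M-V/def2-TZVP, which on the same geometries gives 28.6 kcal/mol.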